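Question: for the step `[C-:7]#[O+:6].[H]/N=[C:4](\C)[CH:3]=C>>[H]/N=[C:4](\C)[C:7](=[O:6])[CH:3]=C`, how high is the barrier, how long are the changing bonds at the transition state, and where on the path does that transition state lie?

From the structures alone, the first thought would be a concerted insertion of carbon monoxide into the single bond joining C4 and C3. The forecaster pictured C7 coming at that bond side-on, with the three carbons closing a three-membered ring at the transition state. It reasoned that the old bond would lengthen while both new bonds would be in the making. The forecaster reasoned that breaking one carbon-carbon single bond and making two new ones through a tight three-centre arrangement should be costly. It thought the carbon of carbon monoxide a weak nucleophile and expected poor overlap in that geometry. The forecaster expected the imine nitrogen and the terminal vinyl group to lend some stabilisation to the stretching bond, and it judged that help to be undramatic. It judged the step to be close to thermoneutral. The forecaster inferred that such a step, with its symmetric-looking bridge, should have a central transition state. It expected the breaking bond C4-C3 to be stretched and C7-C3 to be somewhat shorter than that and still outside bonding distance.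

Partner A is `[C-:7]#[O+:6]`, which bears O6 and C7, and partner B is `[H]/N=[C:4](\C)[CH:3]=C`, which bears C3 and C4. As drawn, C4 carries the imine nitrogen and a methyl group, C3 is the inner carbon of the vinyl group, and the product has C7 between them as a carbonyl carbon, so C7-C4 and C7-C3 form and C4-C3 breaks.

Now the cost. Unless something else is named, an energy here is an electronic energy at M06-2X/def2-TZVP on geometries from B3LYP-D3(BJ)/def2-SVP in the gas phase, and a barrier is counted from the complex of the two partners. The calculation opens with a 75.0 kcal/mol barrier in electronic energy above the separated molecules at B3LYP-D3(BJ)/def2-SVP in the gas phase. The step itself faces an 85.2 kcal/mol barrier in electronic energy above the complex of the two partners at M06-2X/def2-TZVP//B3LYP-D3(BJ)/def2-SVP in the gas phase. The blind forecast of 65.0 kcal/mol for the barrier in electronic energy above the complex of the two partners at M06-2X/def2-TZVP//B3LYP-D3(BJ)/def2-SVP in the gas phase lies 20.2 kcal/mol under the calculated value. Across the whole step stands a reaction energy of -2.9 kcal/mol in electronic energy between the minima at the two ends of the path at M06-2X/def2-TZVP//B3LYP-D3(BJ)/def2-SVP in the gas phase. The transition state can be read partner by partner: the electronic distortion energy of partner B at B3LYP-D3(BJ)/def2-SVP in the gas phase, 80.0 kcal/mol, is larger than that of partner A, 0.7 kcal/mol. Next comes an electronic interaction energy of -5.8 kcal/mol between the two distorted partners at the transition state at B3LYP-D3(BJ)/def2-SVP in the gas phase.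

The geometry is the second part of the answer. The bond that breaks opens the path with a C4-C3 distance of 1.48 Å at the reactant end of the path. The optimised saddle point then has a C4-C3 distance of 2.07 Å at the transition state. The forecast of 2.05 Å for C4-C3 is 0.02 Å shorter than the calculated value and counts as a hit. For the bond from C7 to C3, the saddle point has a C7-C3 distance of 1.41 Å. The forecast of 1.95 Å for C7-C3 is 0.54 Å longer than the calculated value. The path ends with a C7-C3 distance of 1.49 Å at the product end of the path. The other new bond shows a C7-C4 distance of 2.30 Å at the transition state, and the path closes with a C7-C4 distance of 1.52 Å at the product end of the path.

The last part concerns the electrons and the position of the saddle point. The bond orders are of Wiberg's kind, in the IAO basis and the charges are IAO charges, at B3LYP-D3(BJ)/def2-SVP. Partner A has given up 0.25 e of charge at the transition state, and partner B has taken up 0.25 e of charge at the transition state. The path opens with a charge of 0.17 e on C7 at the reactant end of the path and reaches a charge of 0.46 e on C7 at the transition state. The bond order of C7-C4 at the transition state, 0.22, is smaller than that of C7-C3, 1.19. The bond that breaks stands at a bond order of 0.31 for C4-C3 at the transition state, and the carbon-oxygen link stands at a bond order of 2.14 for C7-O6. How far has each bond come? C7-C4 has covered 23% of the way to its product bond order. C7-C3 has covered 115% of the way to its product bond order. C4-C3 has covered 71% of the way to its product bond order. As for the sequence, along the path C7-C3 changes before C4-C3 and along the path C4-C3 changes before C7-C4. The three forming and breaking bonds have made 70% of their change in bond order on average at the transition state. The blind forecast that the transition state would be central does not hold: this is a late transition state.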